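Student: Given `CC(=O)c1ccc[c:2]([N:4]=[N+:3]=[N-:1])[n:5]1>>CC(=O)c1ccc[c:2]2[n:4][n:3][n:1][n:5]12`, how high is the barrier, and what does the transition state look like?

Tutor: A forecaster who saw only the structures had one first thought: N1 at the end of the azide would swing toward the ring nitrogen N5. As drawn, from left to right, this step is an azide-tetrazole ring closure.

Read the drawing with me. The azide chain hangs on C2, and N5 stands beside C2 in the ring. At the outer end of that chain sits N1 with the formal negative charge, while N3 in the middle carries the formal positive one. The acetyl group sits on the other carbon next to N5. Across the arrow one bond forms, N5-N1, and none breaks. Follow the atoms round and you can check the closure for yourself: N5, N1, N3, N4 and C2 make up the new ring. Drawn alone, the product `CC(=O)c1cccc2nnnn12` carries a five-membered ring fused to the six-membered one.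

From there the forecaster pictured the lone pair on N5 as the nucleophilic partner and N1 as the electrophilic one. The forecaster reasoned that the azide electrons and that lone pair would simply reorganize in a pericyclic fashion, so the transition state should be compact. The acetyl group was thought to lower the energy of the lone pair, and it should make the closure somewhat harder. The forecaster argued that the azide would first have to rotate into a folded form, and that this cost would count toward the barrier. The forecaster concluded with a figure for the barrier and a length for N5-N1, and it judged that the transition state would be central.

Now let us lay the calculation beside that, one item at a time. Before any energy, you need the convention: barriers are counted from the reactant at its lowest located minimum; unless something else is named they are given in electronic energy, in the gas phase, at ωB97M-V/def2-TZVP//B3LYP-D3(BJ)/def2-SVP. With that settled, look at the shape of the route. The path has a single stage, and its saddle point has a single imaginary frequency of 297i cm-1. For the two ends of the step, the calculation reports a reaction energy of -0.5 kcal/mol in electronic energy between the separate, relaxed molecules of the two sides at ωB97M-V/def2-TZVP//B3LYP-D3(BJ)/def2-SVP in the gas phase.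

Now your first question, the height of the climb. On the geometries optimised at B3LYP-D3(BJ)/def2-SVP, the saddle point's and those of the minima on both sides, the barrier in electronic energy above the reactant at its lowest located minimum in the gas phase comes to 21.3 kcal/mol at B3LYP-D3(BJ)/def2-SVP, 21.1 kcal/mol at B3LYP-D3(BJ)/def2-TZVP, 24.0 kcal/mol at M06-2X/def2-TZVP, 21.6 kcal/mol at ωB97X-D/6-311+G(d,p) and 20.7 kcal/mol at ωB97M-V/def2-TZVP. The blind forecast of 24.0 kcal/mol for the barrier in electronic energy above the reactant at its lowest located minimum at ωB97M-V/def2-TZVP//B3LYP-D3(BJ)/def2-SVP in the gas phase came out 3.3 kcal/mol too high.

Your second question starts with the new bond. The optimised structures have N5-N1 at 1.35 Å at the product end of the path and N5-N1 at 1.95 Å at the transition state. The forecast of 1.95 Å for N5-N1 came out exactly right, which counts as a hit.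

Two more terms come in here: by bond order is meant the Wiberg bond order in the IAO basis, by charge the IAO charge, at B3LYP-D3(BJ)/def2-SVP. Take the two nitrogens that join. The calculation assigns a charge of -0.32 e on N5 at the reactant end of the path and a charge of -0.13 e on N1. The same two atoms then carry a charge of -0.18 e on N5 at the transition state and a charge of -0.09 e on N1.

Now look at the bonds themselves. Three of them carry the change, with a bond order of 0.48 for N5-N1, a bond order of 1.19 for C2-N4 and a bond order of 2.06 for N3-N1. N5-N1 has made 39% of its change in bond order. So where does the saddle point sit between the two ends? The blind forecast that the transition state would be central does not hold: the saddle point is early.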